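`O=[S@@:8]1[CH2:1][CH:3]=[CH:7][CH2:4][O:6]1>>O=[S:8]=[O:6].[CH2:1]=[CH:3][CH:7]=[CH2:4]`

`O=[S@:8]1[CH2:1][C:3](c2c(F)c(F)c(F)c(F)c2F)=[CH:7][CH2:4][O:6]1>>O=[S:8]=[O:6].Fc1c(F)c(F)c([C:3](=[CH2:1])[CH:7]=[CH2:4])c(F)c1F`

One class holds both reactions shown: taken from left to right as drawn, either one is a retro-hetero-Diels-Alder loss of sulfur dioxide from a sultine to a diene.

In the hydrogen member and the pentafluorophenyl member alike, the left-hand side is one molecule: a six-membered ring of S8, C1, C3, C7, C4 and O6 in that order, with a double bond between C3 and C7 and a second oxygen doubly bonded to S8. The right-hand side of each is two molecules: sulfur dioxide, made up of S8, O6 and that second oxygen, and a diene with the carbon chain C1, C3, C7, C4. C1-S8 breaks. C4-O6 breaks. C1-C3 rises to a double bond, C7-C4 rises to a double bond, O6-S8 rises to a double bond, and C3-C7 drops to a single bond.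

The one group changed stands on C3: a hydrogen atom in the hydrogen member, a pentafluorophenyl ring joined through one of its carbons in the pentafluorophenyl member. On the left-hand side C3 is a ring carbon bonded to C1 and C7, so the group sits on an atom whose bonds to both neighbours change, and next to C1, an atom of the broken C1-S8 bond. C4, an atom of the other broken bond, is joined to C3 through C7. On the right-hand side the group stands on C3 as an inner carbon of the diene, between C1 and C7.

What is compared throughout is the electronic reaction energy in the gas phase; one definition serves both members: right-hand side less left-hand side, taken between the separate, relaxed molecules of the two sides; the same structures, those optimised at B3LYP-D3(BJ)/def2-SVP, are used at both levels; lower means more negative or less positive, and a lower member is named only where the two differ by more than 1.0 kcal/mol. At B3LYP-D3(BJ)/def2-SVP the hydrogen member shows a reaction energy of 14.4 kcal/mol, the pentafluorophenyl member one of 16.1 kcal/mol, so that the hydrogen member lies 1.7 kcal/mol lower. The hydrogen member's reaction energy at ωB97M-V/def2-TZVP amounts to 8.8 kcal/mol, the pentafluorophenyl member's to 9.3 kcal/mol; the two differ by 0.5 kcal/mol: too close to call. The pentafluorophenyl member's reaction energy less the hydrogen member's equals the energy of an exchange on paper, in which the pentafluorophenyl member's reaction runs forwards and the hydrogen member's backwards. The step from B3LYP-D3(BJ)/def2-SVP to ωB97M-V/def2-TZVP changes the reaction energy of the hydrogen member by -5.6 kcal/mol and that of the pentafluorophenyl member by -6.8 kcal/mol; the difference was +1.7 kcal/mol and becomes +0.5 kcal/mol: a change of 1.2 kcal/mol. For this class the count runs over 240 pairs, which draw on 221 reactions: signs aside, the median is 5.6 kcal/mol for a reaction energy's shift and 0.4 kcal/mol for a difference's change, and 1.4 kcal/mol bounds the change in eight pairs out of ten; of 132 pairs with a lower member at B3LYP-D3(BJ)/def2-SVP, that member is still the lower at ωB97M-V/def2-TZVP in 105, the other one in none, and the call is too close in 27; that count includes this pair. Given a further pair from this class, carry the difference at B3LYP-D3(BJ)/def2-SVP over unchanged; eight times out of ten the difference at ωB97M-V/def2-TZVP lies within 1.4 kcal/mol of that; the ranking is kept in 105 of 132 ranked pairs; for a single reaction energy the median shift is 5.6 kcal/mol, two times the difference's 0.4 kcal/mol or more; the 1.4 kcal/mol reflects how the differences scatter, not how accurate either level is. In this pair the difference changes by 1.2 kcal/mol, within the rule's 1.4 kcal/mol; the hydrogen member lies lower at B3LYP-D3(BJ)/def2-SVP, while at ωB97M-V/def2-TZVP no lower member can be named.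

How often such an estimate holds was counted on some computed cases of the class; for further cases it may hold less often.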